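`Fc1cc(F)cc([C@H:3]2[CH:2]=[CH:5][O:8]2)c1>>Fc1cc(F)cc(/[CH:3]=[CH:2]/[CH:5]=[O:8])c1`

`C[Si](C)(C)[C@H:3]1[CH:2]=[CH:5][O:8]1>>C[Si](C)(C)/[CH:3]=[CH:2]/[CH:5]=[O:8]`

The two reactions shown share their class: either one, taken from left to right as drawn, is a four-electron ring opening of a 2H-oxete.

The 3,5-difluorophenyl member and the trimethylsilyl member share one reacting skeleton: on the left-hand side a four-membered ring of one oxygen and three carbons, holding one carbon-carbon double bond, and on the right-hand side an open chain of the same four atoms, ending in an aldehyde group. The labels are shared as well. Round the ring of either left-hand side, O8 is bonded to C3, C3 to C2, C2 to C5 by the double bond, and C5 back to O8. In the chain of either right-hand side the sequence runs C3, C2, C5, O8. O8-C3 breaks. O8-C5 rises to a double bond. C2-C3 rises to a double bond, drawn trans. C5-C2 drops to a single bond. The one group changed is the one on C3: the 3,5-difluorophenyl member has its aryl ring there, bonded through a ring carbon, and the trimethylsilyl member has its trimethylsilyl group, bonded through silicon. On the left-hand side of each member the group sits directly on C3, an atom whose bonds change; on the right-hand side it sits on that same atom, at the end of the chain opposite O8.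

Lower means more negative or less positive, and a lower member is named only where the two differ by more than 1.0 kcal/mol; one definition serves both members: right-hand side less left-hand side, taken between the reactant and the product, each at its lowest located minimum; only the medium changes; the reaction energies stay electronic and at B3LYP-D3(BJ)/def2-SVP; the same structures, those optimised in the gas phase, are used in both media. The 3,5-difluorophenyl member has a reaction energy of -33.3 kcal/mol in the gas phase, the trimethylsilyl member one of -30.5 kcal/mol: the 3,5-difluorophenyl member is lower in reaction energy by 2.8 kcal/mol. Taken in a conductor-like polarizable continuum model of toluene, the reaction energy is -34.3 kcal/mol in the 3,5-difluorophenyl member's case and -31.2 kcal/mol in the trimethylsilyl member's; the difference comes to 3.1 kcal/mol, and the lower value belongs to the 3,5-difluorophenyl member. The difference, the trimethylsilyl member's reaction energy less the 3,5-difluorophenyl member's, is what a formal exchange would cost or give: the trimethylsilyl member's reaction forwards together with the 3,5-difluorophenyl member's backwards. Putting the conductor-like model of toluene in place of the gas phase shifts the 3,5-difluorophenyl member's reaction energy by -1.0 kcal/mol and the trimethylsilyl member's by -0.7 kcal/mol; the difference was +2.8 kcal/mol and becomes +3.1 kcal/mol: a change of 0.3 kcal/mol. For this class the count runs over 368 pairs, which draw on 264 reactions: one reaction energy shifts by 0.5 kcal/mol and a pair's difference by 0.3 kcal/mol (median sizes); in eight pairs out of ten the difference changes by 0.6 kcal/mol at most; for the 303 pairs that can be ranked in the gas phase, the ranking in the conductor-like model of toluene is the same in 295, reversed in none and too close to call in 8; this pair is part of that count. For a pair of the class that was not counted, the difference in the conductor-like model of toluene can be put equal to the one in the gas phase, a rule that is off by 0.6 kcal/mol or less eight times out of ten; of the 303 ranked pairs the ranking survives in 295; the 0.3 kcal/mol of a difference compares with 0.5 kcal/mol for a reaction energy on its own: larger, though not double; agreement between the two settings is counted; the accuracy of the continuum model is a separate matter. The rule, applied to this pair, misses by 0.3 kcal/mol, within the 0.6 kcal/mol allowed; the ranking is the same both times: the 3,5-difluorophenyl member lies lower in the gas phase and in the conductor-like model of toluene.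

How often such an estimate holds was counted on some computed cases of the class; for further cases it may hold less often.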